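`CCO[C:2]1=[CH:4][CH:1]=[CH:3][C:8](C)(C)[S:7]1`

The two reactions differ in one group, the one on C2: the ethoxy member starts from `CCO[C:2]1=[CH:4][CH:1]=[CH:3][C:8](C)(C)[S:7]1`, the 4-pyridyl member from `C[C:8]1(C)[CH:3]=[CH:1][CH:4]=[C:2](c2ccncc2)[S:7]1`. Everything else is shared, including the sulfur S7 in the ring and the two methyl groups on C8.

Where does that group sit relative to the reacting atoms? The drawn step for the ethoxy member is `CCO[C:2]1=[CH:4][CH:1]=[CH:3][C:8](C)(C)[S:7]1>>CCO[C:2](/[CH:4]=[CH:1]\[CH:3]=[C:8](C)C)=[S:7]`. The ring opens at S7-C8, the one bond that breaks. Around the ring, S7-C2 rises to a double bond, C1-C4 rises to a double bond and C3-C8 rises to a double bond, while C3-C1 drops to a single bond and C4-C2 drops to a single bond. The 4-pyridyl member opens in the same way: `C[C:8]1(C)[CH:3]=[CH:1][CH:4]=[C:2](c2ccncc2)[S:7]1>>C[C:8](C)=[CH:3]/[CH:1]=[CH:4]\[C:2](c1ccncc1)=[S:7]`. C2 carries the group and loses no neighbour. It is bonded directly to S7, one end of the bond that breaks.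

What does the exchange do to the barrier? Barriers are counted from the reactant at its lowest located minimum; unless something else is named they are given in electronic energy, in the gas phase, at ωB97M-V/def2-TZVP//B3LYP-D3(BJ)/def2-SVP. The calculation finds that going from the ethoxy member to the 4-pyridyl member raises the barrier in electronic energy above the reactant at its lowest located minimum at ωB97M-V/def2-TZVP//B3LYP-D3(BJ)/def2-SVP in the gas phase by 6.0 kcal/mol, from 25.4 kcal/mol to 31.4 kcal/mol.

What has S7-C8 done at the two transition states? This is the bond with one end next to C2, and it is the bond to look at. Bond orders are Wiberg bond orders in the IAO basis, at B3LYP-D3(BJ)/def2-SVP. In the computed saddle points, the share of its change in bond order that S7-C8 has made at the transition state of the ethoxy member, 60%, is smaller than that at the transition state of the 4-pyridyl member, 74%. Along the path as a whole, the transition state is late in both members.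

How long is that bond at each saddle point? In the optimised structures, S7-C8 at the transition state of the ethoxy member, 2.46 Å, is shorter than that bond at the transition state of the 4-pyridyl member, 2.64 Å.

Where does each step end? The open chains carry the new carbon-sulfur double bond at C2, with the ethoxy or 4-pyridyl group still on that carbon. In the calculation, the reaction energy in electronic energy between the reactant and the product, each at its lowest located minimum at ωB97M-V/def2-TZVP//B3LYP-D3(BJ)/def2-SVP in the gas phase for the 4-pyridyl member, 19.4 kcal/mol, is higher than that for the ethoxy member, 5.5 kcal/mol.

What do the barriers look like with the method that supplied the geometries? In that calculation, the barrier in electronic energy above the reactant at its lowest located minimum at B3LYP-D3(BJ)/def2-SVP in the gas phase for the ethoxy member, 16.4 kcal/mol, is lower than that for the 4-pyridyl member, 23.8 kcal/mol.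

Does the barrier go along with the S7-C8 distance at the transition state?

In this pair the lower barrier in electronic energy above the reactant at its lowest located minimum at ωB97M-V/def2-TZVP//B3LYP-D3(BJ)/def2-SVP in the gas phase goes with the shorter S7-C8 distance at the transition state.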